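The bonds that have to change can be named straight from the atom labels of the reaction as drawn: `c1ccc([N+:8](=[CH2:2])[O-:7])cc1.N#CC[CH:3]=[CH2:5]>>N#CC[C@@H:3]1[O:7][N:8](c2ccccc2)[CH2:2][CH2:5]1`. As drawn, from left to right, this step is a 1,3-dipolar cycloaddition of a nitrone to an alkene. Two bonds have to be made. C2-C5 joins the methylene carbon of the nitrone to the terminal methylene carbon of the alkene, and O7-C3 joins the nitrone oxygen to the inner carbon of the alkene. On the nitrone side, C2-N8 drops to a single bond. On the alkene side, C5-C3 drops to a single bond. N8-O7 is drawn as a single bond on both sides of the arrow. Nothing in the drawing comes apart: every atom of the two molecules ends up in the one product.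

Now for what the reacting atoms carry. C2 has two hydrogens and no other group besides its link to N8. N8 carries the phenyl group, attached directly through a ring carbon, and it bears the formal positive charge, with the formal negative charge on O7. O7 is bonded to N8 and to nothing else. On the alkene, C5 has two hydrogens and no substituent. C3 has one hydrogen and a cyanomethyl group: a methylene carbon stands next to C3, and the cyano group sits on that methylene carbon. The cyano group is therefore one atom away from the reacting carbon, and the one substituent of the alkene stands on the carbon that picks up O7.

In the product the formal charges are gone. N8 is bonded to O7, C2 and the phenyl group. The drawn product has a five-membered ring that runs O7, N8, C2, C5, C3, and the new bonds C2-C5 and O7-C3 close it. C2 and C5 are neighbouring methylene carbons in that ring. C3 holds a hydrogen, the cyanomethyl group, O7 and C5, and it is drawn as a stereocentre with one configuration. The phenyl group and the cyanomethyl group stand on the two ring atoms on either side of O7. At the saddle point the reacting atoms C2, C5, C3, O7 and N8 form a ring of five atoms, and the arrangement is endo.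

At B3LYP-D3(BJ)/def2-SVP in the gas phase: electronic energies, counted from the complex of the two partners; a bond's progress is the share made of its change in Wiberg bond order between the path's two ends. 13.1 kcal/mol up to the saddle point, -26.4 kcal/mol from end to end of the path. The saddle point has C2-C5 at 2.14 Å (bond order 0.41) and O7-C3 at 2.19 Å (bond order 0.31). At the saddle point the two forming bonds have come 37% of their way on the mean; its class, 415 steps computed alike, has a median of 39%, with eight of ten from 30% to 42%: this step lies inside that span. Up to a reaction energy of -20.9 kcal/mol, their median, these steps make up the more downhill half, with saddle points at a median of 37%; the other half at 41%: in this class the bonds have come less far at the saddle points of the more downhill steps; this step is of the more downhill half. Beside two other classes computed alike, from the most downhill on, each with its median reaction energy and the median of how far the bonds have come at its saddle points: 1,461 steps of the kind a 1,3-dipolar cycloaddition of a nitrile oxide to an alkene: -34.6 kcal/mol, 26%; this step's own class, 415 steps: -20.9 kcal/mol, 39%; 73 steps of the kind a 1,5-shift of an acyl group between the two oxygens of an enol ester of a 1,3-dicarbonyl compound: +0.3 kcal/mol, 50%. On a next step of this step's class allow for 9 points to either side of the class's median: eight of ten or more of its steps lie within that; less far the more downhill that next step is. At the more reliable ωB97M-V/def2-TZVP the median reaction energy for the 1,3-dipolar cycloaddition of a nitrile oxide to an alkene would be about -45 kcal/mol in place of -34.6 kcal/mol.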